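`CCOC(=O)/[CH:4]=[CH:1]\[CH:3]=[CH:5]/[CH:9]=[C:2]=O`

Which bonds have to be made and broken, C2-C4 among them, in `CCOC(=O)/[CH:4]=[CH:1]\[CH:3]=[CH:5]/[CH:9]=[C:2]=O>>CCOC(=O)[C@H:4]1[CH:1]=[CH:3][CH:5]=[CH:9][C:2]1=O`?

The step drawn here, read from left to right, is a six-electron ring closure of a dienylketene to a cyclohexa-2,4-dienone.

Start with the bonds. One new bond forms, C2-C4, and no bond breaks outright. Beside it the double bonds change places: C1-C4 drops to a single bond, C3-C5 drops to a single bond, and C2-C9 drops to a single bond, while C1-C3 rises to a double bond and C5-C9 rises to a double bond.

The molecule on the left is an open chain of six carbons, running C4, C1, C3, C5, C9, C2, with an ethyl ester group at one end and a ketene at the other. C2 is the ketene carbon that holds the oxygen, and it carries no hydrogen. C4 carries the ester group and one hydrogen.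

The molecule on the right is a six-membered ring, closed between the two ends of that chain. In it C2 is a ketone carbon, with C9 and C4 as its carbon neighbours. C4 has four different neighbours: the ester group, its hydrogen, C1 and C2, and the drawing gives it one definite configuration.

The energies are electronic, in the gas phase; by reaction energy is meant the difference between the reactant and the product, each at its lowest located minimum; only the level of the energy changes: the geometries are those of B3LYP-D3(BJ)/def2-SVP.

This step's reaction energy reads -17.9 kcal/mol at B3LYP-D3(BJ)/def2-SVP and -14.8 kcal/mol at B3LYP-D3(BJ)/def2-TZVP; that is a shift of +3.1 kcal/mol.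

For this class (127 counted steps), shifts run from +2.5 kcal/mol to +4.2 kcal/mol in eight cases of ten, with a median of +3.3 kcal/mol; this step, one of those counted, lies inside that span.

With a further step of this class in hand, add 3.3 kcal/mol to its reaction energy at B3LYP-D3(BJ)/def2-SVP to estimate the one at B3LYP-D3(BJ)/def2-TZVP; the margin is 0.9 kcal/mol, as far as that span reaches from the median; such a margin covers the move from one level to the other and says nothing of the error left at the second.

For this step the rule yields -17.9 kcal/mol plus 3.3 kcal/mol, that is -14.6 kcal/mol; the value computed at B3LYP-D3(BJ)/def2-TZVP is -14.8 kcal/mol; 0.2 kcal/mol apart, inside the margin.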